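`C[C:4]1=[CH:9][S:7][C@H:3]1F`

A fluorine atom and a hydrogen sit on C3, and a methyl group on its ring neighbour C4, in the step drawn as `C[C:4]1=[CH:9][S:7][C@H:3]1F>>C/[C:4]([CH:9]=[S:7])=[CH:3]\F`. The step drawn here, read from left to right, is a four-electron ring opening of a 2H-thiete. The reactant is a four-membered ring of C3, C4, C9 and S7, in which C4 and C9 share a double bond, C9 carries a hydrogen and S7 links C9 to C3. In the step S7-C3 breaks and the ring opens. S7-C9 rises to a double bond, which leaves S7 as a terminal sulfur, C4-C3 rises to a double bond, and C9-C4 drops to a single bond. On the new C4-C3 double bond, as drawn, fluorine stands cis to the methyl group. Geometries from B3LYP-D3(BJ)/def2-SVP; on them electronic energies in the gas phase, barriers from the reactant at its lowest located minimum. This step's barrier reads 16.3 kcal/mol at B3LYP-D3(BJ)/def2-SVP and 22.6 kcal/mol at ωB97M-V/def2-TZVP, a move by +6.3 kcal/mol. In its class the 106 steps computed alike have a median move of +6.3 kcal/mol; the middle eight tenths reach from +5.5 kcal/mol to +7.8 kcal/mol: this step lies inside that span. The ωB97M-V/def2-TZVP barrier of a next step computed alike is estimated from its B3LYP-D3(BJ)/def2-SVP barrier by adding the class's median, and 1.5 kcal/mol is the allowance: the sum lay that near in eight of ten or more of the steps counted. The bare distance between this step's two barriers is 6.3 kcal/mol; the class's median added gives a sum of 22.6 kcal/mol, 0.0 kcal/mol away: within the allowance. The 106 steps counted include this step.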